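Start with what the forecaster could see, and what it could not. It had the two drawn structures, the list of bonds that change, and the question; it had no number from any calculation. You are in the same position for a moment, so look at the reactant `C=[N:6]/C(O)=[C:3](/O)[CH:1]=C` and the product `C=[CH:1][N:6]([CH2-])C(O)=[C:3]=[OH+]`.

What happens on the drawing? C1 is the inner carbon of a vinyl group, and in the reactant it is attached to C3, a carbon that carries a hydroxyl group. N6 is an imine nitrogen, separated from C3 by one further carbon. In the product the vinyl group is attached to N6. So C3-C1 breaks and C1-N6 forms, and the reacting atoms close a ring of four atoms at the transition state. The product is drawn with formal charges: a negative methylene carbon on the nitrogen, and a positive oxygen on C3.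

How did the forecast run from there? The forecaster reasoned that neither of these drawn charges would find much support in the gas phase. It expected the product to lie high above the reactant, and it expected the transition state to look like the product for that reason. The forecaster thought that the hydroxyl group on C3 and the migrating vinyl group could ease the migration only slightly. It judged the loss of a carbon-carbon bond costly, and it argued that a shift of this kind should also be disfavoured by its orbitals. On the geometry, the forecaster pictured the migrating carbon as standing closer to the nitrogen than to its origin.

Now to the calculation, beginning with geometry. Where does the new bond stand? The optimised saddle point has C1-N6 at 1.59 Å at the transition state, and the path ends with C1-N6 at 1.45 Å at the product end of the path. The blind forecast of 1.85 Å for C1-N6 at the transition state came out 0.26 Å too long. And the old bond? It starts as C3-C1 at 1.46 Å at the reactant end of the path, and the saddle point shows C3-C1 at 1.90 Å at the transition state. For this second distance, the forecast of 2.10 Å for C3-C1 came out 0.20 Å too long.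

How far have the two bonds come? A word on terms: by bond order is meant the Wiberg bond order in the IAO basis, by charge the IAO charge, at B3LYP-D3(BJ)/def2-SVP. In these terms C1-N6 stands at 75% of its change in bond order at the transition state, while C3-C1 stands at 51% of its change in bond order. You can also note that on average the two forming and breaking bonds stand at 63% of their change in bond order. As to the position of the saddle point, the blind forecast that the transition state would be late holds: the transition state is late.

That leaves the energies, and you need the convention: barriers are counted from the minimum at the reactant end of the path; unless something else is named they are given in electronic energy, in the gas phase, at M06-2X/def2-TZVP//B3LYP-D3(BJ)/def2-SVP. The two ends of the path are separated by a 64.9 kcal/mol reaction energy in electronic energy between the minima at the two ends of the path at M06-2X/def2-TZVP//B3LYP-D3(BJ)/def2-SVP in the gas phase. How high is the climb? In the calculation, with the saddle point and the minima on both sides kept as optimised at B3LYP-D3(BJ)/def2-SVP, the barrier in electronic energy above the minimum at the reactant end of the path in the gas phase comes to 86.6 kcal/mol at B3LYP-D3(BJ)/def2-SVP, 85.8 kcal/mol at ωB97M-V/def2-TZVP and 85.6 kcal/mol at M06-2X/def2-TZVP. The blind forecast of 62.0 kcal/mol for the barrier in electronic energy above the minimum at the reactant end of the path at M06-2X/def2-TZVP//B3LYP-D3(BJ)/def2-SVP in the gas phase came out 23.6 kcal/mol too low.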